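`C/[N+:5]([CH2-:8])=[CH:2]/C#N.CN(C)[CH:6]=[CH2:7]>>CN(C)[C@@H:6]1[C@@H:2](C#N)[N:5](C)[CH2:8][CH2:7]1` As drawn, an open chain of carbon, nitrogen and carbon with a cyano group at one end and a methylene end at the other meets an alkene that bears a dimethylamino group. C2-C6 forms and C8-C7 forms, and a five-membered ring with one nitrogen closes. To name the molecules, partner A is `[CH2-:8]/[N+:5](C)=[CH:2]\C#N`, which bears C2, N5 and C8, and partner B is `[CH2:7]=[CH:6]N(C)C`, which bears C6 and C7. Along the computed path, the reactant end of the path is one complex in which the two partners lie side by side.

The Wiberg bond orders (IAO basis, at B3LYP-D3(BJ)/def2-SVP) of the bonds that change, each at the reactant end of the path, at the transition state and at the product end: C2-C6 0.01, 0.15, 0.92; C8-C7 0.00, 0.41, 1.01; C6-C7 1.76, 1.46, 0.98; C8-N5 1.51, 1.34, 1.00. C8-C7 joins the two unsubstituted methylene ends of the drawing, while C2-C6 joins the carbon next to the cyano group to the carbon that holds the dimethylamino group. In the calculation, of the bonds that form or break, C8-C7, which forms, has come furthest at the transition state, 40% of its change in bond order, and C2-C6, which forms, least, 16%. C8-C7 makes up 79% of the stretching of the two forming bonds in the transition state's imaginary mode (293i cm-1): the largest share. Each molecule has to leave its own shape while C8-C7 and C2-C6 are being made, and to reach its shape at the transition state partner A needs 9.4 kcal/mol of electronic energy and partner B 5.9 kcal/mol at B3LYP-D3(BJ)/def2-SVP in the gas phase: the larger part of the distortion is partner A's. Against that cost the calculation sets an electronic interaction energy of -17.0 kcal/mol between the two distorted partners at the transition state at B3LYP-D3(BJ)/def2-SVP in the gas phase.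

Again reactant end, transition state, product end of the path: the labelled atoms' IAO charges, at B3LYP-D3(BJ)/def2-SVP, in e: C2 -0.27, -0.29, -0.06; N5 0.08, -0.02, -0.24; C8 -0.28, -0.18, -0.13; C6 -0.02, -0.03, 0.01; C7 -0.44, -0.36, -0.25. N5 is the methyl-bearing nitrogen in the middle of partner A, drawn with a positive formal charge in the open chain and as a neutral amine nitrogen in the ring. It sits next to the C8-C7 bond, being bonded to C8. At this nitrogen, on the way to the transition state N5 has become more negative by 0.10 e: the largest such shift among the labelled atoms. Of the whole shift in charge on the labelled atoms the larger part lies after the transition state. For the endo approach that closes C2-C6 and C8-C7 the calculation gives a barrier of 3.7 kcal/mol in electronic energy above the separated molecules at ωB97M-V/def2-TZVP//B3LYP-D3(BJ)/def2-SVP in the gas phase.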